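`c1ccc([N-:6][N+:2]#[CH:4])cc1.C[C:5]#[CH:9]`

Start with a ring of five atoms, the ring that the reacting atoms C4, N2, N6, C5 and C9 form at the saddle point of this reaction: `c1ccc([N-:6][N+:2]#[CH:4])cc1.C[C:5]#[CH:9]>>C[c:5]1[n:6](-c2ccccc2)[n:2][cH:4][cH:9]1`. What do you see on the left? N6 carries the phenyl ring and a formal negative charge; it is bonded to N2, which carries a formal positive charge, and N2 is triple-bonded to C4, a carbon with one hydrogen. The partner is an alkyne: C5 carries the methyl group, and C9 carries the terminal hydrogen. Now look at the right. You find a five-membered ring holding two neighbouring nitrogens, with the phenyl ring still on N6 and the methyl group still on C5. Which bonds must form to get there? Two of them: C4-C9 and N6-C5. The step drawn here, read from left to right, is a 1,3-dipolar cycloaddition of a nitrile imine to an alkyne.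

The saddle point and the minima on both sides were optimised at B3LYP-D3(BJ)/def2-SVP, and that one set of geometries serves for everything you meet below. So two questions are open. How high is the barrier? And what number does each other level give on those geometries? What follows is electronic energy at B3LYP-D3(BJ)/def2-SVP in the gas phase, with each barrier counted from the separated molecules, wherever nothing else is named. The calculation gives a 5.0 kcal/mol barrier in electronic energy above the separated molecules at B3LYP-D3(BJ)/def2-SVP in the gas phase. Across the whole step you have a reaction energy of -106.1 kcal/mol in electronic energy between the separate, relaxed molecules of the two sides at B3LYP-D3(BJ)/def2-SVP in the gas phase.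

Now keep the geometries and change the level. Take B3LYP/6-31G(d) next, with a single point on each structure. What does the saddle point cost now? The single points give a 9.1 kcal/mol barrier in electronic energy above the separated molecules at B3LYP/6-31G(d)//B3LYP-D3(BJ)/def2-SVP in the gas phase. For the two sides of the step you get a reaction energy of -101.3 kcal/mol in electronic energy between the separate, relaxed molecules of the two sides at B3LYP/6-31G(d)//B3LYP-D3(BJ)/def2-SVP in the gas phase. In electronic energy in the gas phase, the change from B3LYP-D3(BJ)/def2-SVP to B3LYP/6-31G(d)//B3LYP-D3(BJ)/def2-SVP raises the barrier, counted from the separated molecules, by 4.1 kcal/mol.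

Then comes ωB97X-D/6-311+G(d,p), again as single points on those geometries. How high is the barrier there? This time the saddle point presents an 8.3 kcal/mol barrier in electronic energy above the separated molecules at ωB97X-D/6-311+G(d,p)//B3LYP-D3(BJ)/def2-SVP in the gas phase. The whole step carries a reaction energy of -109.3 kcal/mol in electronic energy between the separate, relaxed molecules of the two sides at ωB97X-D/6-311+G(d,p)//B3LYP-D3(BJ)/def2-SVP in the gas phase. In electronic energy in the gas phase, the change from B3LYP-D3(BJ)/def2-SVP to ωB97X-D/6-311+G(d,p)//B3LYP-D3(BJ)/def2-SVP raises the barrier, counted from the separated molecules, by 3.3 kcal/mol.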